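`C[C@@:8]1(c2c(F)c(F)c(F)c(F)c2F)[CH:1]=[CH:6][O:5]1`

The bond that has to break is O5-C8. Three further bonds stay in place and change their order: O5-C6 rises to a double bond, C1-C8 rises to a double bond, and C6-C1 drops to a single bond. Drawn with its labels, the step is `C[C@@:8]1(c2c(F)c(F)c(F)c(F)c2F)[CH:1]=[CH:6][O:5]1>>C/[C:8](c1c(F)c(F)c(F)c(F)c1F)=[CH:1]/[CH:6]=[O:5]`.

The reactant, `C[C@@:8]1(c2c(F)c(F)c(F)c(F)c2F)[CH:1]=[CH:6][O:5]1`, is a four-membered ring of one oxygen and three carbon atoms, with one carbon-carbon double bond in the ring. In this ring O5 is bonded to C6 and to C8, and the double bond joins C1 and C6. C1 and C6 each bear one hydrogen, and O5 carries no substituent. C8 is the saturated ring carbon. Its four different substituents are O5, C1, a methyl group and a pentafluorophenyl group, so C8 is the stereogenic centre of the reactant. The aryl ring is joined to C8 through its one carbon without fluorine; each of the other five ring carbons bears a fluorine atom, with two of them in the ortho positions.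

The product, `C/[C:8](=[CH:1]/[CH:6]=[O:5])c1c(F)c(F)c(F)c(F)c1F`, is an open-chain unsaturated aldehyde, and the aryl ring is the one ring left in it. No atom is gained or lost, so the product is an isomer of the reactant. C6 is now the aldehyde carbon, with O5 as its carbonyl oxygen, and it keeps its hydrogen. C1 keeps its hydrogen as well and stands between C6 and C8 in the chain. The methyl group and the pentafluorophenyl group both stay on C8. The stereogenic centre of the reactant is gone, and the alkene of the product carries two different groups at each end: the methyl and aryl groups at one end, hydrogen and the aldehyde group at the other.

As drawn, this reaction is a four-electron ring opening of a 2H-oxete; a card of that class is counted over 30 such reactions that we have computed ourselves, each with a path that joins its two ends; all of them are computed here along the path that forms the new stereogenic double bond in the (Z) form, and have an aryl or hetaryl group as their varied group. At ωB97M-V/def2-TZVP//B3LYP-D3(BJ)/def2-SVP in the gas phase, all energies are electronic; a barrier counts from the minimum at the reactant end of the path. On the card the middle eight tenths of the barriers run from 26.4 kcal/mol to 31.3 kcal/mol, around a median of 29.4 kcal/mol. Tried on its own members, each left out in turn, the median of the others misses the calculated barrier by 1.8 kcal/mol on the mean; 53% of these estimates lie within two kcal/mol. This reaction's own estimate, made without it, is 29.5 kcal/mol. The calculation gives a barrier of 28.4 kcal/mol. This barrier lies inside the span in which eight of ten of the card's barriers lie. The estimate missed by 1.1 kcal/mol, too high; that is smaller than the card's mean error of 1.8 kcal/mol. At the saddle point, O5-C8: between 2.04 Å and 2.08 Å in eight of ten of the card's reactions, 2.06 Å by the card's estimate, 2.05 Å in the calculation. Judged by how far the bond changes have come, the transition state is central.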